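`C[C@@:4]1(c2ccncc2)[CH:1]=[CH:2][O:7]1>>C/[C:4](c1ccncc1)=[CH:1]/[CH:2]=[O:7]`

`C[C@@:4]1(c2c(F)c(F)c(F)c(F)c2F)[CH:1]=[CH:2][O:7]1>>C/[C:4](c1c(F)c(F)c(F)c(F)c1F)=[CH:1]/[CH:2]=[O:7]`

Read from left to right, both reactions drawn here are of one class: each is a four-electron ring opening of a 2H-oxete.

The 4-pyridyl member carries a 4-pyridyl group on C4 where the pentafluorophenyl member carries a pentafluorophenyl group, and that is the single change between the two structures. Each starting molecule is a four-membered ring of three carbons and one oxygen, running from C4 to C1, on to C2, on to O7 and back to C4. C1 and C2 each bear one hydrogen and are joined by a double bond. C4 is the saturated ring carbon, and it holds a methyl group beside the varied group. In the 4-pyridyl member, the varied group is a pyridine ring bound to C4 through the carbon opposite the ring nitrogen. In the pentafluorophenyl member, it is a benzene ring with a fluorine on each of the five remaining ring carbons.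

Both reactions make the same bond changes as drawn. O7-C4 breaks, no new bond forms between atoms that were apart, and the ring opens to a chain. C1-C4 rises to a double bond, C2-C1 drops to a single bond, and O7-C2 rises to a double bond. The varied group stands directly on C4, an atom that loses a bond in the opening. Both products are open-chain unsaturated aldehydes, with C2 as the aldehyde carbon and the methyl group and the varied group both still on C4.

Each structure is the one optimised in the gas phase, with the solvent model added by a single-point calculation; for either member a barrier is the height above the reactant at its lowest located minimum; the kind of energy and the level stay the same throughout: electronic energy, at B3LYP-D3(BJ)/def2-SVP; no lower barrier is named where the two lie within 1.0 kcal/mol.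

The 4-pyridyl member's barrier stands at 22.7 kcal/mol and the pentafluorophenyl member's at 23.9 kcal/mol in the gas phase: the two lie 1.2 kcal/mol apart, and the 4-pyridyl member has the lower barrier.

In a conductor-like polarizable continuum model of acetonitrile, the 4-pyridyl member has a barrier of 20.9 kcal/mol and the pentafluorophenyl member one of 22.3 kcal/mol; between the two lies a gap of 1.4 kcal/mol, the 4-pyridyl member being the lower.

Set against the gas phase, the conductor-like model of acetonitrile moves the 4-pyridyl member's barrier by -1.8 kcal/mol and the pentafluorophenyl member's by -1.6 kcal/mol; the gap, the pentafluorophenyl member's barrier less the 4-pyridyl member's, goes from +1.2 kcal/mol to +1.4 kcal/mol: a move of 0.2 kcal/mol.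

Among 368 counted pairs that 264 reactions of the class form, a gap moves by 0.4 kcal/mol in the median where a barrier moves by 1.8 kcal/mol (sizes alone), and by 0.9 kcal/mol or less in eight pairs of ten; of the 296 pairs whose gap is called in the gas phase, the order in the conductor-like model of acetonitrile is the same in 287, the reverse in none and too close to call in 9; this pair is one of those counted.

Where a further pair of the class comes in, the gap in the conductor-like model of acetonitrile is usually found within 0.9 kcal/mol of the gap in the gas phase; a single barrier is another matter: its median move, 1.8 kcal/mol, is at least twice the gap's, 0.4 kcal/mol; what is counted is what the change of medium does to a pair's gap, not the error of the continuum model.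

Worked on this pair: a move of 0.2 kcal/mol, within the allowance of 0.9 kcal/mol; the pair's order holds: the 4-pyridyl member has the lower barrier in the gas phase and in the conductor-like model of acetonitrile.

How often such an estimate holds was counted on some computed cases of the class; for further cases it may hold less often.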